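`C[C:9]1=[C:8](C)[CH2:4][C:6](=[O:1])[CH2:2]1>>C[C:9]([C:8](C)=[CH2:4])=[CH2:2].[C-:6]#[O+:1]`

`CCOC(=O)[C:9]1=[C:8](C)[CH2:4][C:6](=[O:1])[CH2:2]1>>CCOC(=O)[C:9]([C:8](C)=[CH2:4])=[CH2:2].[C-:6]#[O+:1]`

Taken from left to right as drawn, each of the two reactions is a cheletropic loss of carbon monoxide from a cyclic ketone to a diene.

One group is swapped between the two structures: the methyl member has a methyl group on C9, and the ethoxycarbonyl member has an ethoxycarbonyl group there, an ester joined through its carbonyl carbon. On the left-hand side of each reaction stands one molecule, a five-membered cyclic ketone with a carbon-carbon double bond in the ring. On the right-hand side stand two molecules: an open-chain diene and carbon monoxide. The bond changes are the same in both members. C4-C6 and C2-C6 break, so the ring is gone and C6 and O1 stand apart as carbon monoxide. C4-C8 rises to a double bond, and so does C9-C2. C8-C9 drops to a single bond. C6-O1, a double bond on the left-hand side, is drawn as a triple bond on the right-hand side. The changed group sits directly on C9 on both sides. On the left, C9 is a ring carbon of the double bond, bonded to C8 and C2; on the right, it is an inner carbon of the diene, bonded to C8 and to the methylene end C2. C9 is itself an atom whose bonds change, and C2 stands between it and C6.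

The structures of reactants and products were optimised once, at B3LYP-D3(BJ)/def2-SVP, and their harmonic frequencies come from that level too; the reaction energies compared come from the single level B3LYP-D3(BJ)/def2-SVP, for the gas phase; lower means further towards the negative; at 1.0 kcal/mol or less apart, two reaction energies are too close to call; both reaction energies are defined alike: the difference between the separate, relaxed molecules of the two sides, with the left-hand side subtracted; the zero-point-corrected energy of a molecule is its electronic energy together with what its harmonic vibrations hold at absolute zero.

The methyl member's reaction energy in electronic energy amounts to 31.6 kcal/mol, the ethoxycarbonyl member's to 35.9 kcal/mol; the difference comes to 4.3 kcal/mol, and the lower value belongs to the methyl member.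

Taken in the zero-point-corrected energy, the reaction energy is 28.2 kcal/mol in the methyl member's case and 32.5 kcal/mol in the ethoxycarbonyl member's, so that the methyl member lies 4.3 kcal/mol lower.

On paper, the ethoxycarbonyl member's reaction forwards and the methyl member's backwards add up to an exchange, whose energy is the ethoxycarbonyl member's reaction energy less the methyl member's.

The methyl member's reaction energy shifts by -3.4 kcal/mol between electronic energy and the zero-point-corrected energy; the ethoxycarbonyl member's shifts by -3.4 kcal/mol: the difference stays at +4.3 kcal/mol, the same to the tenth.

Within the class (320 counted pairs from 264 reactions), this change of the kind of energy shifts a reaction energy by 4.1 kcal/mol and the difference within a pair by 0.1 kcal/mol, median sizes; in eight pairs out of ten the difference changes by at most 0.3 kcal/mol; a lower member can be named in electronic energy in 192 pairs: in the zero-point-corrected energy the same member is lower in 178, the other in none, and the call is too close in 14; the pairs counted for the class include this pair.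

On a further pair from this class, take the difference in the zero-point-corrected energy to be its value in electronic energy: within 0.3 kcal/mol of that value eight times out of ten; the ranking is kept in 178 of 192 ranked pairs; a difference changes by 0.1 kcal/mol in the median, a reaction energy on its own shifts by 4.1 kcal/mol: at least twice as much; whether the harmonic treatment is right in itself, these counts do not say.

In this pair the difference is the same to the tenth at both settings, within the rule's 0.3 kcal/mol; the ranking is the same both times: the methyl member lies lower in electronic energy and in the zero-point-corrected energy.

How often such an estimate holds was counted on some computed cases of the class; for further cases it may hold less often.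

On the same geometries the more reliable ωB97M-V/def2-TZVP gives electronic reaction energies of +26.0 kcal/mol for the methyl member and +30.4 kcal/mol for the ethoxycarbonyl member.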